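The step is drawn as `C[C:2]#[N+:7][CH-:8]/[C:4](C)=[N:6]/c1ccc(F)cc1>>C[c:2]1[n:7][cH:8][c:4](C)[n:6]1-c1ccc(F)cc1`. As drawn, from left to right, this step is a ring closure of a C-imidoyl nitrile ylide to an imidazole. C2 carries a methyl group and is triply bonded to N7, which bears a formal positive charge. N7 is joined to C8, a carbon with one hydrogen and a formal negative charge. C8 is bonded to C4, which carries a second methyl group and is doubly bonded to N6. N6 bears a para-fluorophenyl group. The reactant is an open chain of five atoms with C2 and N6 at its ends. The one bond that forms, C2-N6, joins these ends and closes a five-membered ring. In a Kekulé drawing of the product, C2-N7 drops to a double bond. In the same drawing, C4-N6 drops to a single bond, and C8-C4 rises to a double bond. N6 in the product is bonded to C2, C4 and the para-fluorophenyl group, and no atom of the product bears a formal charge. The level is B3LYP-D3(BJ)/def2-SVP throughout, and the kind of energy is electronic; the zero of every barrier is the reactant at its lowest located minimum; no structure was relaxed in a solvent model: each such model acts on the gas-phase geometries as they are. In the gas phase this step's barrier is 1.4 kcal/mol; in a conductor-like polarizable continuum model of toluene it is 2.0 kcal/mol: the change of medium shifts the barrier by +0.6 kcal/mol. Across the 64 steps counted in this class, eight of ten shifts lie from +0.2 kcal/mol to +0.8 kcal/mol, around a median of +0.5 kcal/mol; this step is one of the counted; it lies within that span. For a further step that belongs to this class, the estimate of the barrier in the conductor-like model of toluene is the value in the gas phase plus 0.5 kcal/mol; the margin that goes with the estimate is 0.3 kcal/mol, the farthest that the span runs from its median; the margin tells how well the one medium's barrier can stand in for the other's, nothing on the continuum model's accuracy; at 0.3 kcal/mol the margin is over half of the median's 0.5 kcal/mol: the rule says which way the barrier shifts rather than how far. Carried out on this step, the rule gives 1.4 kcal/mol plus 0.5 kcal/mol, that is 1.9 kcal/mol, beside 2.0 kcal/mol computed in the conductor-like model of toluene, and that leaves 0.1 kcal/mol, inside the margin; had nothing been added, 0.6 kcal/mol would lie between the two.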